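Which bonds change in the step `C[S@@+:9]([CH2-:5])[CH2:4][CH2:7]c1ccc(C(F)(F)F)cc1>>C[S:9][CH3:5].FC(F)(F)c1ccc([CH:7]=[CH2:4])cc1`, and what barrier does it have in two calculations on one set of geometries?

The reactant `C[S@@+:9]([CH2-:5])[CH2:4][CH2:7]c1ccc(C(F)(F)F)cc1` has a sulfur atom, S9, with a formal positive charge and three carbon neighbours: a methyl group, the methylene carbon C5 and the methylene carbon C4. C5 bears two hydrogens and the formal negative charge. C4 links S9 to C7. C7 bears two hydrogens, one of them H7, and a benzene ring, and on that ring a trifluoromethyl group stands para to C7. The named atoms make a chain from C5 through S9, C4 and C7 to H7, with the negatively charged carbon at one end and the hydrogen it takes at the other.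

As drawn, from left to right, this step is an alpha',beta elimination of a free sulfonium ylide over five centres, the ylide carbon taking the beta hydrogen, giving an alkene and a sulfide.

At the hydrogen end of the chain, the H7-C7 bond breaks and the H7-C5 bond forms, which carries H7 from C7 over to C5. At the sulfur, the C4-S9 bond breaks, which takes C4 off S9. The C7-C4 bond rises to a double bond. In the sulfide `C[S:9][CH3:5]`, C5 is now a methyl carbon and the neutral S9 bears two methyl groups. In the alkene `[CH2:4]=[CH:7]c1ccc(C(F)(F)F)cc1`, C7 and C4 are the two carbons of a vinyl group on the ring. Both formal charges are gone.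

Electronic energies in the gas phase, barriers from the reactant at its lowest located minimum; both levels on geometries from B3LYP-D3(BJ)/def2-SVP. At B3LYP-D3(BJ)/def2-SVP this step's barrier is 8.9 kcal/mol, at B3LYP-D3(BJ)/def2-TZVP 12.3 kcal/mol: a move by +3.4 kcal/mol. In its class the 62 steps computed alike have a median move of +3.5 kcal/mol; eight of ten are found in the span from +3.1 kcal/mol to +4.0 kcal/mol: this step lies inside that span. On a next step computed alike the B3LYP-D3(BJ)/def2-SVP barrier and the class's median together estimate the barrier that B3LYP-D3(BJ)/def2-TZVP would give, allowance 0.5 kcal/mol: eight of ten or more of the counted steps lay inside. Taken as it is, this step's barrier at B3LYP-D3(BJ)/def2-SVP misses the one at B3LYP-D3(BJ)/def2-TZVP by 3.4 kcal/mol; the median puts the sum at 12.4 kcal/mol, a distance of 0.1 kcal/mol: within the allowance. The 62 steps counted include this step.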